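I look at the drawing: `C1COC([C:9]#[N+:1][S-:6])O1.c1coc([CH:4]=[O:5])n1>>c1coc([C@H:4]2[C:9](C3OCCO3)=[N:1][S:6][O:5]2)n1`. Partner A is `[S-:6][N+:1]#[C:9]C1OCCO1`, which bears N1, S6 and C9, and partner B is `[O:5]=[CH:4]c1ncco1`, which bears C4 and O5. C9 sits directly on a ring carbon that bears two ring oxygens and one hydrogen. S6 is the terminal atom of partner A, bonded to N1 alone. C4 is an aldehyde carbon with its hydrogen, and its other neighbour is a ring carbon flanked by a ring oxygen and a ring nitrogen. O5 is the carbonyl oxygen. As drawn, from left to right, this step is a 1,3-dipolar cycloaddition of a nitrile sulfide to a carbonyl group. This way round is one of two ways in which these two partners could add; calculation alone does not settle which way such partners take in an experiment.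

Now the bonds. Two bonds form: C9-C4 and S6-O5. C4-O5 drops to a single bond. C9-N1 is drawn triple on the left and double on the right. C4, C9, N1, S6 and O5 end up in one ring. My questions are set: how long are the new bonds at the transition state, how far has each come, which partner gives electrons, how high is the climb, and where does the step end?

Lengths come first. The saddle point has lengths of 1.94 Å for C9-C4 and 2.43 Å for S6-O5 at the transition state, with a single imaginary frequency of 405i cm-1. The product end has C9-C4 at 1.54 Å at the product end of the path and S6-O5 at 1.73 Å.

How far has each bond come? Bond orders are Wiberg bond orders in the IAO basis and charges are IAO charges. The new bonds stand at a C9-C4 bond order of 0.46 at the transition state and an S6-O5 bond order of 0.30. Of the old bonds, the structure keeps a C9-N1 bond order of 2.02 and a C4-O5 bond order of 1.48. C9-C4 stands at 48% of its change in bond order, and S6-O5 stands at 35% of its change in bond order. Where does that place the structure between the two ends? This is a central transition state, with a synchronicity of 0.85 at the transition state. Along the path the bonds change in one stage.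

Which partner gives electrons? I turn to the orbitals. Here the level is B3LYP-D3(BJ)/def2-SVP in the gas phase, energies are told in electronic energy and a barrier is measured from the separated molecules, save where something else is named. The gap from the HOMO of partner B to the LUMO of partner A, 6.8 eV, is larger than the gap from the HOMO of partner A to the LUMO of partner B, 3.7 eV. Partner A has given up 0.24 e of charge at the transition state. I check S6 at both points: it has a charge of -0.09 e on S6 at the reactant end of the path and a charge of 0.26 e on S6 at the transition state.

Now the climb. The calculation gives an 8.6 kcal/mol barrier in electronic energy above the separated molecules at B3LYP-D3(BJ)/def2-SVP in the gas phase. And the end of the step? It closes with a -21.6 kcal/mol reaction energy in electronic energy between the separate, relaxed molecules of the two sides at B3LYP-D3(BJ)/def2-SVP in the gas phase. For steps of this kind the more reliable ωB97M-V/def2-TZVP puts the reaction energy about 10 kcal/mol lower than B3LYP-D3(BJ)/def2-SVP does, which would make it about -32 kcal/mol for this step.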